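`C[CH2:7][OH:8].C[C@@H](OC(F)(F)F)[CH:4]=[O:2]`

H7-C4 and H8-O2 have to form, and H7-C7 and O8-H8 have to break, in the step `C[CH2:7][OH:8].C[C@@H](OC(F)(F)F)[CH:4]=[O:2]>>C[CH:7]=[O:8].C[C@@H](OC(F)(F)F)[CH2:4][OH:2]`. The step drawn here, read from left to right, is an uncatalysed transfer of two hydrogens from an alcohol to a carbonyl group. Take nothing on trust, and read the atoms off the drawing. On the left, C7 carries H7 and O8, O8 carries H8, and C7 also bears a methyl group. In the other molecule, C4 is the carbonyl carbon, double-bonded to O2, and it is joined to a carbon that bears a methyl group and an oxygen with the trifluoromethyl group on it. On the right, the former H7 stands on C4 and the former H8 stands on O2. C7-O8 rises to a double bond, and C4-O2 drops to a single bond. So H7 passes from one carbon to another, and H8 passes from one oxygen to another. Count the hydrogens: the alcohol gives up two, one from carbon and one from oxygen, and the carbonyl group takes up both. O8 is left with no hydrogen, and C4 gains one. No bond to a fluorine atom changes in the drawing.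

A drawing gives no height and no distance, and those have to come from the calculation. Two conventions come next. The setting, unless another is named: electronic energy, B3LYP-D3(BJ)/def2-SVP, the gas phase, with a barrier measured from the complex of the two partners. Charges are IAO charges and bond orders are Wiberg bond orders in the IAO basis.

What distance does the calculation leave between H7 and C4, and between H8 and O2? Once 24% of the stretch of the path in which the bonds change lies behind, the electronic energy at B3LYP-D3(BJ)/def2-SVP in the gas phase has come to 17.8 kcal/mol above the complex of the two partners; H7-C4 measures 1.66 Å (bond order 0.13), H8-O2 measures 1.53 Å (0.14), H7-C7 measures 1.13 Å (0.80), O8-H8 measures 0.98 Å (0.73).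

Where, in that stretch, does the calculation place the transition state? The transition state is reached at 50% of the stretch of the path in which the bonds change. And how high is that point? The computed climb comes out as a barrier of 28.2 kcal/mol in electronic energy above the complex of the two partners at B3LYP-D3(BJ)/def2-SVP in the gas phase. Beside it stands a barrier of 32.5 kcal/mol in electronic energy above the complex of the two partners at ωB97M-V/def2-TZVP//B3LYP-D3(BJ)/def2-SVP in the gas phase.

How far have the bond changes come at that saddle point? Judged by how far the bond changes have come at the transition state, 48% on average (under 40% early, over 60% late), the transition state is central; the per cent of the stretch says where it lies on the way, which is another measure. Has H8 gone further toward O2 than it has gone from O8? H8-O2 and O8-H8 are about equally far along at the transition state. And H7, between C7 and C4? At the transition state, H7-C7 and H7-C4 are about equally far along.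

Do the two breaking bonds, H7-C7 and O8-H8, change together or one after the other? Along the path H7-C7 and O8-H8 change together. Where does each of them reach its midpoint? H7-C7 is half changed at 48% of the stretch of the path in which the bonds change, and O8-H8 is half changed at 52% of that stretch. And the two forming bonds, H7-C4 and H8-O2: where is the midpoint of each? H7-C4 is half changed at 49% of that stretch, and H8-O2 is half changed at 52% of that stretch. The path runs in one stage.

Look once more at H7 and H8: how much is left of H7-C7 and O8-H8 further on, and what stands in H7-C4 and H8-O2? Once 100% of the stretch of the path in which the bonds change lies behind, the electronic energy at B3LYP-D3(BJ)/def2-SVP in the gas phase has come to 7.3 kcal/mol above the complex of the two partners; H7-C4 measures 1.10 Å (bond order 0.89), H8-O2 measures 0.98 Å (0.76), H7-C7 measures 1.90 Å (0.05), O8-H8 measures 1.63 Å (0.11). The path goes on beyond the point at 100% of that stretch: the energy there is still 11.8 kcal/mol above the minimum at the product end of the path. For the step as drawn, the calculation finds a -4.5 kcal/mol reaction energy in electronic energy between the minima at the two ends of the path at B3LYP-D3(BJ)/def2-SVP in the gas phase.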